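`CC[N+:3](=[CH2:5])[O-:6].CO[CH:7]=[CH2:4]>>CC[N:3]1[CH2:5][CH2:4][C@H:7](OC)[O:6]1`

`c1ccc([N+:3](=[CH2:5])[O-:6])cc1.CO[CH:7]=[CH2:4]>>CO[C@H:7]1[O:6][N:3](c2ccccc2)[CH2:5][CH2:4]1`

The two reactions drawn here belong to one class: read from left to right, each is a 1,3-dipolar cycloaddition of a nitrone to an alkene.

One group differs between the two: the ethyl member has an ethyl group on N3, the phenyl member a phenyl group on N3. Everything else in the drawings is shared. Each nitrone is a three-atom unit: C5 is a methylene end, double-bonded to N3, and N3 is single-bonded to O6. N3 carries the positive formal charge and O6 the negative one. The alkene partner is methyl vinyl ether in both members: C4 is its methylene end, double-bonded to C7, and C7 carries the methoxy group. Two bonds form, C5-C4 and O6-C7. C5-N3 drops to a single bond, C4-C7 drops to a single bond, and no bond breaks as drawn. The changed group sits on N3, an atom that takes no new bond itself. N3 is one end of C5-N3 and stands next to C5 and O6, the two nitrone atoms that take new bonds. The products are neutral five-membered rings, running N3, C5, C4, C7, O6 and back to N3. C7 is a stereocentre bearing the methoxy group, and the ethyl or phenyl group stays on N3.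

A gap is called only where it is larger than 1.0 kcal/mol; either member's barrier starts from the separated molecules; one set of geometries, from B3LYP-D3(BJ)/def2-SVP, serves both levels; every barrier below is an electronic energy in the gas phase. The members are compared by their endo transition states, and the exo ones are left out.

The ethyl member comes to a barrier of 7.3 kcal/mol at B3LYP-D3(BJ)/def2-SVP, the phenyl member to one of 2.0 kcal/mol: the phenyl member has the lower barrier, by 5.3 kcal/mol.

At ωB97M-V/def2-TZVP, the ethyl member has a barrier of 13.1 kcal/mol and the phenyl member one of 8.7 kcal/mol; between the two lies a gap of 4.4 kcal/mol, the phenyl member being the lower.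

Going from B3LYP-D3(BJ)/def2-SVP to ωB97M-V/def2-TZVP, the barrier of the ethyl member moves by +5.8 kcal/mol, that of the phenyl member by +6.7 kcal/mol; the gap, the phenyl member's barrier less the ethyl member's, goes from -5.3 kcal/mol to -4.4 kcal/mol: a move of 0.9 kcal/mol.

With 203 pairs of 275 reactions of this class counted, a barrier's move has a median size of 5.3 kcal/mol, a gap's move one of 0.6 kcal/mol, and eight of ten gaps move by no more than 1.1 kcal/mol; counted over the 133 pairs whose gap is called at B3LYP-D3(BJ)/def2-SVP: the same order at ωB97M-V/def2-TZVP in 106, the other order in none, too close to call in 27; this pair is among those counted.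

Where a further pair of the class comes in, the gap at ωB97M-V/def2-TZVP is usually found within 1.1 kcal/mol of the gap at B3LYP-D3(BJ)/def2-SVP; the barriers themselves move at least twice as far: 5.3 kcal/mol in the median against 0.6 kcal/mol; these numbers leave aside how near either level comes to the truth.

This pair's own move of the gap, 0.9 kcal/mol, lies within the 1.1 kcal/mol that covers eight cases of ten; and the order stands: the lower barrier is the phenyl member's at B3LYP-D3(BJ)/def2-SVP and at ωB97M-V/def2-TZVP.

How often such an estimate holds was counted on some computed cases of the class; for further cases it may hold less often.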